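Look at the structures around the reacting atoms: `S(Cc1nnc(o1)-c1ccc(F)cc1)c1cnn(c([c:9]1[Cl:5])=O)C(C)(C)C.c1ccc[c:3]([O-:2])c1>>c1c(F)ccc(-c2oc(nn2)CSc2[c:9](c(=O)n(C(C)(C)C)nc2)[O:2][c:3]2ccccc2)c1.[Cl-:5]`. In the substrate, C9 belongs to a six-membered ring that holds two adjacent nitrogen atoms, and C9 bears Cl5. One ring neighbour of C9 is the carbonyl carbon; the other ring neighbour carries the sulfur of the side chain. In the phenoxide, O2 bears the negative charge and sits on C3 of a benzene ring.

Which bonds have to change between the two sides? In the product, O2 is bonded to C9, and Cl5 stands alone as chloride. So C9-O2 forms and C9-Cl5 breaks. The drawing shows an attack of an anion on an aromatic carbon that carries a halogen.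

That leaves the saddle point open. How long are these two bonds there? The computed reactant side has C9-Cl5 at 1.71 Å in the path's first minimum. The transition state has 1.88 Å for C9-O2 and 1.74 Å for C9-Cl5 at the transition state. On the product side, the optimised structure shows C9-O2 of length 1.36 Å at the path's product end.

Lengths alone leave a further question: how much bonding does each of the two bonds have at the saddle point? For that question, Wiberg bond orders and charges stem from GFN2-xTB. The calculation gives a C9-O2 bond order of 0.40 at the saddle, beside a C9-Cl5 bond order of 0.97. Inside the phenoxide, the bond between O2 and its ring carbon comes into view as well, with a C3-O2 bond order of 1.20.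

As drawn, the phenoxide brings the negative charge, and chloride carries it on the product side. Which partner gives up charge at the transition state? The phenoxide has given up charge at the transition state, and the substrate has taken up charge at the transition state.

How high is the climb, and where does the step finish? For these energies, the scale is gas-phase free energy (298 K, 1 atm, Grimme's treatment of low modes), from the two partners' complex, save where noted. The energies and coordinates stem from OrbMol v2 (a neural network potential). The climb comes out as a barrier of 9.3 kcal/mol. The balance of the whole step is a -10.3 kcal/mol reaction energy, from one end of the path to the other, with the products still together as one complex. The barrier belongs to a single starting conformer. The potential approximates ωB97M-V in def2-TZVPD. A fit to DFT on related steps lowered the energy of the saddle point by three tenths of a kcal/mol.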